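`C[C:2](Cl)=[C:5]=O.COC(=O)OC[CH:7]=[O:6]>>COC(=O)OC[C@@H:7]1[C@:2](C)(Cl)[C:5](=O)[O:6]1`

`CC[C:2](C)=[C:5]=O.COC(=O)OC[CH:7]=[O:6]>>CC[C@:2]1(C)[C:5](=O)[O:6][C@@H:7]1COC(=O)OC`

Taken from left to right as drawn, the one reaction is a [2+2] cycloaddition of a ketene with a carbonyl compound to a beta-lactone and so is the other.

Both reactions start from one and the same aldehyde, with C7 as its carbonyl carbon, O6 as its carbonyl oxygen and a methyl carbonate joined to C7 through a methylene. On the left-hand side of the chloro member, that aldehyde stands beside a ketene whose C2 carries a methyl group and a chlorine. On the left-hand side of the ethyl member, it stands beside a ketene whose C2 carries a methyl group and an ethyl group. In each ketene, C5 is the carbon that bears the oxygen. The right-hand side of each member is a single molecule, a beta-lactone: a four-membered ring of C2, C5, O6 and C7, with C5 as the lactone carbonyl carbon. The bond changes are the same in both members. C2-C7 is a new bond, and C5-O6 is a new bond that closes the ring. C2-C5 drops to a single bond, and C7-O6 drops to a single bond. The one group that changes is on C2: chlorine in the chloro member, ethyl in the ethyl member. On both sides of each reaction, it sits directly on C2, an atom whose bonds change.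

Two reaction energies within 1.0 kcal/mol of each other are too close to call; otherwise the more negative one is named as the lower; structures are not part of the comparison: reactants and products are the gas-phase ones in both media; only the medium changes; the reaction energies stay electronic and at B3LYP-D3(BJ)/def2-SVP; one definition serves both members: right-hand side less left-hand side, taken between the separate, relaxed molecules of the two sides.

In the gas phase, -39.8 kcal/mol is computed as the reaction energy of the chloro member, -36.2 kcal/mol as that of the ethyl member; the difference comes to 3.6 kcal/mol, and the lower value belongs to the chloro member.

The chloro member has a reaction energy of -39.4 kcal/mol in a conductor-like polarizable continuum model of toluene, the ethyl member one of -35.4 kcal/mol; the difference comes to 4.0 kcal/mol, and the lower value belongs to the chloro member.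

The difference, the ethyl member's reaction energy less the chloro member's, is itself a reaction energy: that of a formal exchange, the ethyl member's reaction run forwards and the chloro member's run backwards.

Putting the conductor-like model of toluene in place of the gas phase shifts the chloro member's reaction energy by +0.4 kcal/mol and the ethyl member's by +0.8 kcal/mol; with its sign, the difference is +3.6 kcal/mol before and +4.0 kcal/mol after the change, 0.4 kcal/mol apart.

For 461 pairs from 357 reactions of the class, one reaction energy shifts by 0.2 kcal/mol and a pair's difference by 0.2 kcal/mol (median sizes); in eight pairs out of ten the difference changes by 0.4 kcal/mol at most; of 393 pairs with a lower member in the gas phase, that member is still the lower in the conductor-like model of toluene in 387, the other one in none, and the call is too close in 6; this pair is part of that count.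

If a further pair from the class is to be judged, take the difference as it stands in the gas phase and use that value in the conductor-like model of toluene: eight pairs out of ten stay within 0.4 kcal/mol; in 387 of the 393 ranked pairs the lower member stays the same; single reaction energies are shifted no more than differences in this class: 0.2 kcal/mol against 0.2 kcal/mol in the median; the accuracy of the continuum model is not what these counts test.

Carried over unchanged, this pair's difference would be off by 0.4 kcal/mol, within the 0.4 kcal/mol allowed; and the chloro member keeps the lower reaction energy from the gas phase to the conductor-like model of toluene.

How often such an estimate holds was counted on some computed cases of the class; for further cases it may hold less often.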